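`Clc1ccc([C:2]2=[CH:3][CH2:10][CH:8]=[CH:1][CH2:6]2)cc1`

H10-H6, H10-C10 and C6-H6 are the bonds to be made and broken in `Clc1ccc([C:2]2=[CH:3][CH2:10][CH:8]=[CH:1][CH2:6]2)cc1>>Clc1ccc(-[c:2]2[cH:3][cH:10][cH:8][cH:1][cH:6]2)cc1.[H][H]`. As drawn, from left to right, this step is a loss of dihydrogen from a cyclohexa-1,4-diene to an arene.

What are the molecules on the two sides? The reactant, `Clc1ccc([C:2]2=[CH:3][CH2:10][CH:8]=[CH:1][CH2:6]2)cc1`, is a six-membered carbon ring with double bonds between C2 and C3 and between C1 and C8, and with a para-chlorophenyl group on C2. C6 and C10 are its two methylene carbons, and they face each other across the ring. The products are `Clc1ccc(-c2ccccc2)cc1`, a biphenyl with one chlorine para to the link between its two rings, and dihydrogen, `[H][H]`.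

Which bonds are new and which are gone? H10-H6 is the new bond, and it joins two hydrogens that start out on different carbons. H10-C10 breaks and C6-H6 breaks. C10-C3, C10-C8, C2-C6 and C6-C1 gain double-bond character in the product ring, whose six atoms are all drawn as arene carbons.

What sits at the reacting carbons? C6 and C10 each carry two hydrogens in the reactant and one in the product. C6 has C1 on one side and C2, with its para-chlorophenyl group, on the other. C10 stands between C3 and C8, each of which bears one hydrogen.

The comparison is of electronic energies in the gas phase; by reaction energy is meant the difference between the separate, relaxed molecules of the two sides; both levels are run on one set of geometries, from B3LYP-D3(BJ)/def2-SVP. At B3LYP/def2-SVP this step's reaction energy is -3.0 kcal/mol; at B3LYP-D3(BJ)/def2-SVP it is -1.7 kcal/mol: the reaction energy shifts by +1.3 kcal/mol. In this class, with 117 steps counted, the shift has a median of +1.3 kcal/mol, eight of ten from +1.2 kcal/mol to +1.9 kcal/mol; this step is among those counted and lies inside that span. For a further step of this class, its reaction energy at B3LYP/def2-SVP plus 1.3 kcal/mol stands for the one at B3LYP-D3(BJ)/def2-SVP, usually to within 0.6 kcal/mol, that span's farthest reach from its median; what the margin covers is the shift's spread among the counted steps, not the error of either level. On this step -3.0 kcal/mol plus 1.3 kcal/mol gives -1.7 kcal/mol, which is the value computed at B3LYP-D3(BJ)/def2-SVP to the tenth.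

How often such an estimate holds was counted on some computed cases of the class; for further cases it may hold less often.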